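Student: If I take one saddle point to other levels of theory, how far does its barrier differ from level to level?

Tutor: Let us take a real case and begin with the drawing, `[H]/N=[C:9](\C)[CH2:3][CH2:4][O:1]O`. C9 carries a methyl group and a doubly bonded nitrogen with its hydrogen, and it is also joined to C3. C3 and C4 are two methylene carbons in a row, and C4 carries O1, the inner oxygen of the hydroperoxide group. The step as drawn is `[H]/N=[C:9](\C)[CH2:3][CH2:4][O:1]O>>[CH2:4]=[CH2:3].[H]/N=[C:9](\C)[O:1]O`. Read across the arrow: the C9-O1 bond forms, C3-C9 breaks, C4-O1 breaks, and C4-C3 rises to a double bond. Ethene leaves, and O1 now stands on C9 with its second oxygen still attached. At the transition state the reacting atoms form a ring of four atoms.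

That saddle point and the minima on both sides were optimised at B3LYP-D3(BJ)/def2-SVP, in gas phase. The other three levels, B3LYP/def2-SVP, M06-2X/def2-TZVP and ωB97M-V/def2-TZVP, are single points on those same geometries. Two questions are open. How high is the barrier at each level? And what shift does each single point show against the level of the optimisation?

Barriers are counted from the minimum at the reactant end of the path; unless something else is named they are given in electronic energy, in the gas phase, at B3LYP-D3(BJ)/def2-SVP. For the optimised structures themselves, the calculation gives a 76.4 kcal/mol barrier in electronic energy above the minimum at the reactant end of the path at B3LYP-D3(BJ)/def2-SVP in the gas phase. The single points come in the order just named. The first yields a 76.8 kcal/mol barrier in electronic energy above the minimum at the reactant end of the path at B3LYP/def2-SVP//B3LYP-D3(BJ)/def2-SVP in the gas phase. The second yields an 80.3 kcal/mol barrier in electronic energy above the minimum at the reactant end of the path at M06-2X/def2-TZVP//B3LYP-D3(BJ)/def2-SVP in the gas phase. The third yields a 78.5 kcal/mol barrier in electronic energy above the minimum at the reactant end of the path at ωB97M-V/def2-TZVP//B3LYP-D3(BJ)/def2-SVP in the gas phase.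

Now the reaction energies, in the same order. The optimised structures give a reaction energy in electronic energy between the minima at the two ends of the path at B3LYP-D3(BJ)/def2-SVP in the gas phase that comes to 14.5 kcal/mol. The first single point has a reaction energy in electronic energy between the minima at the two ends of the path at B3LYP/def2-SVP//B3LYP-D3(BJ)/def2-SVP in the gas phase that comes to 13.1 kcal/mol. The second has a reaction energy in electronic energy between the minima at the two ends of the path at M06-2X/def2-TZVP//B3LYP-D3(BJ)/def2-SVP in the gas phase that comes to 14.0 kcal/mol. The third has a reaction energy in electronic energy between the minima at the two ends of the path at ωB97M-V/def2-TZVP//B3LYP-D3(BJ)/def2-SVP in the gas phase that comes to 13.4 kcal/mol.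

That leaves the second question, taken once more level by level. To start, in electronic energy in the gas phase, the change from B3LYP-D3(BJ)/def2-SVP to B3LYP/def2-SVP//B3LYP-D3(BJ)/def2-SVP moves the barrier, counted from the minimum at the reactant end of the path, by 0.4 kcal/mol, which counts as about the same. Next, in electronic energy in the gas phase, the change from B3LYP-D3(BJ)/def2-SVP to M06-2X/def2-TZVP//B3LYP-D3(BJ)/def2-SVP raises the barrier, counted from the minimum at the reactant end of the path, by 3.8 kcal/mol. Finally, in electronic energy in the gas phase, the change from B3LYP-D3(BJ)/def2-SVP to ωB97M-V/def2-TZVP//B3LYP-D3(BJ)/def2-SVP raises the barrier, counted from the minimum at the reactant end of the path, by 2.1 kcal/mol.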